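`C[C:9](=[CH2:6])[CH-:5][N+:1]#[C:8]c1ccncc1`

Notes to self, straight from the drawing: on the left, C8 carries a pyridine ring, joined through the ring carbon opposite the pyridine nitrogen, and C9 carries a methyl group. The step as drawn is `C[C:9](=[CH2:6])[CH-:5][N+:1]#[C:8]c1ccncc1>>C[C:9]1=[CH:5][N:1]=[C:8](c2ccncc2)[CH2:6]1`. The step drawn here, read from left to right, is a 1,5-electrocyclisation of a C-vinyl nitrile ylide.

The left side is one open-chain molecule. C8 is triply bonded to N1, which bears a formal plus charge. C5, bonded to N1, holds one hydrogen and a formal minus charge. C9 is joined to C5 by a single bond and to the terminal methylene carbon C6 by a double bond. The right side is again one molecule, neutral as drawn, built around a five-membered ring of C9, C5, N1, C8 and C6. The new bond on the product side is C8-C6: it joins the pyridine-bearing carbon to the methylene end and closes the ring. This is the one bond that forms, and the drawing shows no bond lost outright; what disappears are multiple-bond links. The triple bond C8-N1 becomes a double bond, with N1 now neutral. C9-C6 drops to a single bond, and C6 ends as a ring methylene. C5-C9 rises to a double bond, and C5 ends as a neutral ring carbon with its one hydrogen.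

Each reaction energy is the difference between the reactant and the product, each at its lowest located minimum: what the product side has, less what the reactant side has; geometries, harmonic frequencies and energies are all computed at B3LYP-D3(BJ)/def2-SVP in the gas phase; throughout this class one molecule becomes another; free energies are for ideal gases at 298.15 K, each species at 1 atm. The electronic reaction energy of this step, -43.3 kcal/mol, becomes -39.2 kcal/mol in free energy: the correction amounts to +4.1 kcal/mol. Of this correction +1.1 kcal/mol is zero-point energy and thermal enthalpy and +3.0 kcal/mol the entropy term. Over 14,077 computed steps of every class in which one molecule becomes another (up to 26 non-hydrogen atoms), the corrections centre on a median of 0.0 kcal/mol, with four in five between -1.7 kcal/mol and +2.8 kcal/mol; for any such step of a class not counted here the electronic reaction energy stands as the estimate; margin 2.8 kcal/mol. Narrowed to this class (99 counted steps) the median correction is +3.4 kcal/mol and four in five fall between +2.6 kcal/mol and +4.0 kcal/mol; this step lies over that range. On a further step of the class the estimate of the reaction energy in free energy is its electronic reaction energy plus 3.4 kcal/mol, give or take 0.8 kcal/mol, that range's farthest reach from its median; such a margin covers the correction alone and says nothing of how accurate either reaction energy is. On this step the coarser rule adds nothing: -43.3 kcal/mol against -39.2 kcal/mol computed, 4.1 kcal/mol apart, outside the coarser rule's margin of 2.8 kcal/mol. Worked with the class's median, -43.3 kcal/mol plus 3.4 kcal/mol comes to -39.9 kcal/mol, 0.7 kcal/mol from the computed -39.2 kcal/mol, inside the class's margin of 0.8 kcal/mol; on this step the class's rule is the closer of the two; since the class's margin is the longer side of the class's range, a step beyond the end nearer the median can still lie inside that margin. B3LYP-D3(BJ)/def2-SVP puts this step's electronic reaction energy too high: on the same geometries ωB97M-V/def2-TZVP gives -51.6 kcal/mol.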